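How far can the median of a class stand in for one reaction that belongs to it? The question is put here to a single ring contraction, taken from its drawings onward.

What do the drawings say? The reactant `C[C:1]1=[C:6](C)N[C@@H:8](C)[C:2]1=O` is a ring of five atoms: C1 and C6 are joined by a double bond, C6 is bonded to the nitrogen, the nitrogen to C8, C8 to the carbonyl carbon C2, and C2 back to C1. In the product `C[C:1](=[C:2]=O)[C@@:6]1(C)N[C@H:8]1C` the atoms C6, C8 and the nitrogen make a ring of three, and C1 hangs outside it as part of a ketene unit with C2 and the oxygen. To get there, C8-C6 forms and C8-C2 breaks. Along with this, C2-C1 rises to a double bond and C6-C1 drops to a single bond. The carbon C8 thus moves from C2 to C6, and the reacting atoms C1, C2, C6 and C8 form a ring of four atoms at the transition state.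

What makes a set of reactions comparable to this one?

The class is defined by the bonds that form, break and change their bond order (C8-C6 forms, C8-C2 breaks, and C2-C1 and C6-C1 change their bond order), by one reactant molecule and by the RGD1 data set, computed anew at B3LYP-D3(BJ)/def2-SVP; nothing else is shared by rule. The numbers of the class are counted over 55 of the reactions of this class from the RGD1 data set that we have computed anew, each with a path of our own that joins its two ends.

How long are the two bonds at the saddle points counted there? For the forming bond the count gives a median C8-C6 length of 1.96 Å at the transition states of the class, framed by a 10th-percentile C8-C6 length of 1.73 Å and a 90th-percentile C8-C6 length of 2.38 Å. For the breaking bond there is a median C8-C2 length of 1.94 Å, with a 10th-percentile C8-C2 length of 1.76 Å.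

What do these numbers say about the present case before its own saddle point is looked at? For the forming bond, the class card's estimate of 1.95 Å for C8-C6 at the transition state, made without this reaction, came out 0.08 Å too short. For the breaking bond, the class card's estimate of 1.94 Å for C8-C2 at the transition state, made without this reaction, came out 0.72 Å too short.

How do the two bonds stand at this reaction's own saddle point? The optimised structure has 2.03 Å for C8-C6 and 2.66 Å for C8-C2 at the transition state. To speak of progress a convention is needed: the bond orders are of Wiberg's kind, in the IAO basis, at B3LYP-D3(BJ)/def2-SVP. By that measure, C8-C2 is further along than C8-C6 at the transition state, and this is a late transition state.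

Now the energies, and with them a convention of their own: the level is ωB97M-V/def2-TZVP//B3LYP-D3(BJ)/def2-SVP in the gas phase and the energies are given in electronic energy, unless something else is named; a barrier is counted from the minimum at the reactant end of the path.

What is the anchor? The count over the class yields a median barrier of the class of 66.0 kcal/mol in electronic energy above the minimum at the reactant end of the path.

How well does such a median serve inside its own set? The test by omission gives a mean absolute error of 13.1 kcal/mol for the card's own estimate of the barrier in electronic energy (the median of the other members), each member left out in turn.

And what came of it for the ring contraction at hand? Here the class card's estimate of 65.7 kcal/mol for the barrier in electronic energy above the minimum at the reactant end of the path at ωB97M-V/def2-TZVP//B3LYP-D3(BJ)/def2-SVP in the gas phase, made without this reaction, came out 24.3 kcal/mol too low.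

What does the calculation of this reaction itself find? From the five-ring to the saddle point there is a barrier of 90.0 kcal/mol in electronic energy above the minimum at the reactant end of the path at ωB97M-V/def2-TZVP//B3LYP-D3(BJ)/def2-SVP in the gas phase. The passage to the ketene product comes with a reaction energy of 42.3 kcal/mol in electronic energy between the minima at the two ends of the path at ωB97M-V/def2-TZVP//B3LYP-D3(BJ)/def2-SVP in the gas phase.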